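`c1c(ccc(Cl)c1)Cn1c2c[c:4]([F:5])[c:6]([cH:3]c2c(C)c1CC(C)(C)C(O)=O)-[c:9]1[cH:8]ccc[c:7]1[O:1]C`

Look first at the bond C9-C6, which joins the methoxyphenyl ring to the benzene ring of the indole. The indole also carries a methyl group, a chlorobenzyl group on its nitrogen and a side chain ending in a carboxylic acid, all attached away from that bond. Every bond survives the motion, and start and end share one drawing.

`c1c(ccc(Cl)c1)Cn1c2c[c:4]([F:5])[c:6]([cH:3]c2c(C)c1CC(C)(C)C(O)=O)-[c:9]1[cH:8]ccc[c:7]1[O:1]C`

What happens here is a rotation around the bond between two aromatic rings, through the plane. Which neighbours should you watch? Of the four atoms beside the axis, C4 bears a fluorine, C3 bears a hydrogen, C7 bears a methoxy group and C8 bears a hydrogen. Both energies and geometries were computed with OrbMol v2, a neural network potential. What meets what on the way across? In the flat form C7 lines up with C3, and C8 with C4. The passage with C7 facing C4 was not computed.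

The forecaster judged this a moderately hindered biaryl, with one substituted and one hydrogen-bearing ortho position on each ring, and took this crossing as the easier of the available pair because it kept oxygen away from fluorine and left both heavy atoms facing hydrogen. Each contact looked cheap to the forecaster: fluorine is small, the methoxy oxygen could hold its methyl in the ring plane pointing away from the bond, and both O1 with H3 and F5 with H8 might even gain a little electrostatic attraction. Against that, the forecaster noted that the methyl on the indole's pyrrole ring sits peri to H3 and buttresses it, leaving H3 unable to bend away, and concluded that the flat form must splay its bond angles a little. Conjugation across the bond, the forecaster reasoned, would win back part of the cost at planarity, which pointed to a fairly low barrier. The benzyl and acid side chains seemed to the forecaster too remote to contribute anything beyond relaxation noise. For the start, the forecaster balanced conjugation against both contacts and pictured a twist somewhat above that of a simple biphenyl.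

Now set that forecast beside what the calculation found. The potential was trained to match ωB97M-V/def2-TZVPD. How far does the ring turn? At the saddle point the twist about C9-C6 comes to 0°; it is about 55° in the form it leaves and about 55° in the form it reaches. The guess of 53° for the twist at the start was about 2° too narrow. The dihedral angle C7-C9-C6-C4 is 180° at the saddle point. How does the bond itself respond? C9-C6 is 1.49 Å in the form it leaves, 1.51 Å in the transition state and 1.49 Å in the form it reaches. The angle C8-C9-C6 stays at 121° throughout. How near do the passing atoms come? Where C7 passes C3, the nearest approach is O1···H3 at 1.95 Å. Where C8 passes C4, H8···F5 closes to 1.93 Å at the transition state.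

What does the crossing cost? Gas-phase electronic energy is meant, counted from the starting form. The path climbs over a barrier of 8.0 kcal/mol. The path started from one starting conformer. For the barrier the guess stood at 4.5 kcal/mol, 3.5 kcal/mol too low. How do the two ends compare? The end minus the start comes to 0.0 kcal/mol, and the two count as level.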